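Start with what hangs on the reacting atoms, reading the drawing: `CO/[C:2](=[N:7]\C)[N-:6][N+:1]#[C:5]c1ccc(C(F)(F)F)cc1>>CO[c:2]1[n:7](C)[c:5](-c2ccc(C(F)(F)F)cc2)[n:1][n:6]1`. As drawn, from left to right, this step is a ring closure of an N-imidoyl nitrile imine to a 4H-1,2,4-triazole.

In the open-chain reactant, C2 carries a methoxy group and has a double bond to N7, and N7 carries a methyl group. C2 also has a single bond to N6, which bears the formal negative charge. N6 is bonded to N1, which bears the formal positive charge, and N1 has a triple bond to C5. The substituent on C5 is a phenyl ring with a trifluoromethyl group para to the point of attachment. The two atoms that meet are the two ends of this chain: N7, with its methyl group, and C5, with its aryl group. C5-N7 is the bond that forms, and it closes the ring. The product carries no formal charges. It is a five-membered ring of three nitrogens and two carbons. Writing that ring with alternating bonds, C2-N7 drops to a single bond, N6-C2 rises to a double bond, and C5-N1 drops to a double bond. N7 now has three single bonds: to C2, to C5 and to its methyl group. C5 is bonded to N7, N1 and the aryl ring, and C2 to N6, N7 and the methoxy oxygen.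

The geometries are those optimised in the gas phase, and a solvent model enters by single-point energies on them; all barriers rest on electronic energies from B3LYP-D3(BJ)/def2-SVP; a barrier is counted from the reactant at its lowest located minimum. This step's barrier stands at 5.4 kcal/mol in the gas phase and at 6.8 kcal/mol in a conductor-like polarizable continuum model of acetonitrile, and the shift is +1.4 kcal/mol. Among the steps counted for the class, 65 in all, this change of medium moves the barrier by +0.9 kcal/mol in the median; +0.1 kcal/mol to +1.4 kcal/mol covers eight of ten steps; this step belongs to those counted and lies at the upper edge of that span. For a further step that belongs to this class, add 0.9 kcal/mol to the value in the gas phase, and the result estimates that step's barrier in the conductor-like model of acetonitrile, the margin being 0.8 kcal/mol (so far does the span reach from its median); what the margin covers is the shift's spread among the counted steps, not a model's error; the margin of this class is larger than half of its median shift (0.8 kcal/mol against 0.9 kcal/mol): in eight of ten counted steps the barrier shifts the same way, by +0.1 kcal/mol at one end and +1.4 kcal/mol at the other, so the class gives the direction and not the size. This step's barrier by the rule is 5.4 kcal/mol plus 0.9 kcal/mol, which is 6.3 kcal/mol; computed in the conductor-like model of acetonitrile, the barrier is 6.8 kcal/mol; the gap, 0.5 kcal/mol, lies inside the margin; with nothing added the gap would be 1.4 kcal/mol.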